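`C#[C:2][C:6](=O)[NH:4][C:3](=O)O`

A ring of four reacting atoms, C2, C6, N4 and C3, stands at the saddle point of the step `C#[C:2][C:6](=O)[NH:4][C:3](=O)O>>C#[C:2][C:3](=O)O.O=[C:6]=[NH:4]`.

Which bonds change around that ring? In the reactant, C2 is the inner carbon of the triple bond and is joined to the carbonyl carbon C6. C6 is joined to N4, and N4 is joined to C3, the carbon that bears a carbonyl oxygen and a hydroxyl group. On the product side, C2 is joined to C3, while N4 and C6 leave as a separate small molecule in which C6 keeps its oxygen and N4 keeps its hydrogen. So C3-C2 forms, C6-C2 breaks and N4-C3 breaks, and N4-C6 rises to a double bond. One bond forms and two break, and the alkynyl group passes from C6 to C3.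

Where do the structures behind the energies come from? The saddle point and the minima on both sides were optimised at B3LYP-D3(BJ)/def2-SVP in the gas phase. Each further level below is a single point on those geometries.

How high is the saddle point, and what separates the two ends of the path? The level is B3LYP-D3(BJ)/def2-SVP in the gas phase and the energies are given in electronic energy, unless something else is named; a barrier is counted from the minimum at the reactant end of the path. For this step the calculation finds a barrier in electronic energy above the minimum at the reactant end of the path at B3LYP-D3(BJ)/def2-SVP in the gas phase that comes to 77.9 kcal/mol. The reaction comes with a 10.6 kcal/mol reaction energy in electronic energy between the minima at the two ends of the path at B3LYP-D3(BJ)/def2-SVP in the gas phase.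

How far do these numbers differ from level to level? Two further levels are open, and each is taken in turn.

What does M06-2X/def2-TZVP give on those geometries? The single point on the saddle point and the minima yields a barrier in electronic energy above the minimum at the reactant end of the path at M06-2X/def2-TZVP//B3LYP-D3(BJ)/def2-SVP in the gas phase that comes to 79.5 kcal/mol. For the reaction, the computed value is a 10.0 kcal/mol reaction energy in electronic energy between the minima at the two ends of the path at M06-2X/def2-TZVP//B3LYP-D3(BJ)/def2-SVP in the gas phase. Set against B3LYP-D3(BJ)/def2-SVP, M06-2X/def2-TZVP//B3LYP-D3(BJ)/def2-SVP raises the barrier, counted from the minimum at the reactant end of the path, by 1.5 kcal/mol, both in electronic energy in the gas phase.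

And what does ωB97M-V/def2-TZVP give on those geometries? Here the saddle point stands at a barrier in electronic energy above the minimum at the reactant end of the path at ωB97M-V/def2-TZVP//B3LYP-D3(BJ)/def2-SVP in the gas phase that comes to 78.3 kcal/mol. The reaction comes with a 9.7 kcal/mol reaction energy in electronic energy between the minima at the two ends of the path at ωB97M-V/def2-TZVP//B3LYP-D3(BJ)/def2-SVP in the gas phase. Set against B3LYP-D3(BJ)/def2-SVP, ωB97M-V/def2-TZVP//B3LYP-D3(BJ)/def2-SVP moves the barrier, counted from the minimum at the reactant end of the path, by 0.3 kcal/mol, which counts as about the same, both in electronic energy in the gas phase.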